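Start with what is drawn. The nitrogen chain `C/[N:6]=[N+:4](\C)[N-:8]C(=O)C(F)(F)F` carries a methyl group on N6, a methyl group on the central N4 and a trifluoroacetyl group on N8, with a formal positive charge on N4 and a formal negative charge on N8. The alkyne `CS[C:3]#[CH:9]` carries a methylthio group on C3 and a hydrogen on C9. Two bonds form on either path, and the open question is which end of the chain meets which carbon. Path 1 joins N6 to C9 and N8 to C3, giving `CS[C:3]1=[CH:9][N:6](C)[N:4](C)[N:8]1C(=O)C(F)(F)F`. Path 2 joins N6 to C3 and N8 to C9, giving `CS[C:3]1=[CH:9][N:8](C(=O)C(F)(F)F)[N:4](C)[N:6]1C`. Either way the drawn product is a ring of five atoms, built from C3, C9 and the three nitrogens. N6-N4 drops to a single bond in both, and the triple bond of the alkyne is drawn as a double bond in both.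

What could be foreseen from the structures alone? The forecaster reasoned that the sulfur lone pair would push electron density onto C9 and would leave C3 as the electrophilic end. The forecaster argued that the trifluoroacetyl group would draw charge away from N8, and it reasoned that N6 would stay the nucleophilic end. The forecaster judged that N8 with C9 and N6 with C3 would be the complementary pairing. It reasoned that path 1 would set electron-poor nitrogen against electron-poor carbon. The forecaster thought that path 1 would also bring the trifluoroacetyl and methylthio groups onto one forming bond. The forecaster expected that path 2 would have the lower barrier. The level is ωB97M-V/def2-TZVP//B3LYP-D3(BJ)/def2-SVP in the gas phase and the energies are given in electronic energy, unless something else is named; a barrier is counted from the separated molecules. The blind forecast that path 2 would have the lower barrier does not hold: the barrier in electronic energy above the separated molecules at ωB97M-V/def2-TZVP//B3LYP-D3(BJ)/def2-SVP in the gas phase on path 1, 12.7 kcal/mol, and that on path 2, 13.4 kcal/mol, are about the same.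

With those two barriers in hand, what still has to be known? A sceptic wants to see the two saddle points themselves. Bond orders are Wiberg bond orders in the IAO basis, at B3LYP-D3(BJ)/def2-SVP. Lengths need a scale beside them, a measure of how far each bond has changed.

Take the pairing of N6 with C9 and N8 with C3. The calculation finds lengths of 1.96 Å for N6-C9 and 2.45 Å for N8-C3 at the transition state of path 1. How much bonding does that stand for? N6-C9 has made 38% of its change in bond order, and N8-C3 has made 19% of its change in bond order.

Now the other pairing, N6 with C3 and N8 with C9. Its optimised structure has lengths of 2.18 Å for N6-C3 and 2.10 Å for N8-C9 at the transition state of path 2. The same measure applies here: N6-C3 has made 30% of its change in bond order, and N8-C9 has made 33% of its change in bond order.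

Can the two barriers be told apart at all? The barrier in electronic energy above the separated molecules at ωB97M-V/def2-TZVP//B3LYP-D3(BJ)/def2-SVP in the gas phase of path 2 and that of path 1 lie 0.7 kcal/mol apart, which counts as about the same. Path 1 and path 2 lie too close to name a winner.

That leaves the shapes, one question at a time. Do the two new bonds of each path keep pace? At the transition state of path 1, N6-C9 is further along than N8-C3. N8-C9 and N6-C3 are about equally far along at the transition state of path 2. And where do the saddle points stand on the way from the separate molecules to the ring? The transition state is early in both paths.

The ends of the paths deserve the same scrutiny: what separates the two rings in energy? The reaction energy in electronic energy between the separate, relaxed molecules of the two sides at ωB97M-V/def2-TZVP//B3LYP-D3(BJ)/def2-SVP in the gas phase on path 1, -60.6 kcal/mol, and that on path 2, -61.3 kcal/mol, are about the same.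

One check remains. Does the comparison of barriers change with the method behind the geometries? The barrier in electronic energy above the separated molecules at B3LYP-D3(BJ)/def2-SVP in the gas phase on path 1, 5.6 kcal/mol, and that on path 2, 6.2 kcal/mol, are about the same.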